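`COC[CH:1]=[CH2:9].Fc1cc(F)cc([C:5](=[O:10])[O:6][OH:7])c1>>COC[C@H:1]1[CH2:9][O:7]1.Fc1cc(F)cc([C:5]([OH:10])=[O:6])c1`

`FC(F)(F)C(F)(F)[CH:1]=[CH2:9].Fc1cc(F)cc([C:5](=[O:10])[O:6][OH:7])c1>>FC(F)(F)C(F)(F)[C@@H:1]1[CH2:9][O:7]1.Fc1cc(F)cc([C:5]([OH:10])=[O:6])c1`

The two reactions shown share their class: either one, taken from left to right as drawn, is an epoxidation of an alkene by a peracid (the Prilezhaev reaction).

The single change between the two structures is the group on C1: a methoxymethyl group in the methoxymethyl member, a pentafluoroethyl group in the pentafluoroethyl member. The rest of the account goes for both members. Left-hand side: an alkene with its double bond between C1 and C9, plus a peracid with a difluorophenyl ring on C5. In the peracid, C5 carries O10 as its doubly bonded oxygen and O6 as a singly bonded one, and the chain runs on from O6 through O7 to H7. Right-hand side: an epoxide whose ring is C1, C9 and O7, plus the carboxylic acid, with the former H7 on O10. New on the right: C9-O7, C1-O7 and H7-O10. Gone: O7-H7 and O7-O6. C9-C1 drops to a single bond. C5-O10 drops to a single bond. O6-C5 rises to a double bond. Now the changed group. On the left it is bonded directly to C1, an alkene carbon whose bonds change: through its methylene carbon in the methoxymethyl member, through its difluorinated carbon in the pentafluoroethyl member. On the right it stands on C1 as well, now a ring carbon of the epoxide and the atom carrying the new C1-O7. C9 carries no such group on either side.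

Both reaction energies are defined alike: the difference between the separate, relaxed molecules of the two sides, with the left-hand side subtracted; two reaction energies within 1.0 kcal/mol of each other are too close to call; otherwise the more negative one is named as the lower; the reaction energies compared are electronic ones, for the gas phase; the four numbers rest on the structures optimised at B3LYP-D3(BJ)/def2-SVP.

At M06-2X/def2-TZVP the methoxymethyl member shows a reaction energy of -54.0 kcal/mol, the pentafluoroethyl member one of -52.4 kcal/mol, so that the methoxymethyl member lies 1.6 kcal/mol lower.

The methoxymethyl member has a reaction energy of -50.4 kcal/mol at ωB97M-V/def2-TZVP, the pentafluoroethyl member one of -48.8 kcal/mol: a difference of 1.6 kcal/mol, and the methoxymethyl member lies lower.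

On paper, the pentafluoroethyl member's reaction forwards and the methoxymethyl member's backwards add up to an exchange, whose energy is the pentafluoroethyl member's reaction energy less the methoxymethyl member's.

Between M06-2X/def2-TZVP and ωB97M-V/def2-TZVP the shifts in reaction energy are +3.6 kcal/mol for the methoxymethyl member, +3.6 kcal/mol for the pentafluoroethyl member: the difference stays at +1.6 kcal/mol, the same to the tenth.

From 412 reactions of this class 570 pairs were formed and counted: a reaction energy shifts by 3.1 kcal/mol in the median, a difference by 0.1 kcal/mol (sizes only); eight in ten differences change by 0.4 kcal/mol at most; of 315 pairs with a lower member at M06-2X/def2-TZVP, that member is still the lower at ωB97M-V/def2-TZVP in 292, the other one in none, and the call is too close in 23; this pair is part of that count.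

Looking ahead to the next pair of this class, the difference at ωB97M-V/def2-TZVP can be put equal to the one at M06-2X/def2-TZVP, a rule that is off by 0.4 kcal/mol or less eight times out of ten; in 292 of the 315 ranked pairs the lower member stays the same; single reaction energies are shifted at least twice as much, 3.1 kcal/mol against 0.1 kcal/mol in the median; whether either level is right in itself, these counts do not say.

The rule holds exactly here: the difference is the same to the tenth at both settings; the ranking is the same both times: the methoxymethyl member lies lower at M06-2X/def2-TZVP and at ωB97M-V/def2-TZVP.

How often such an estimate holds was counted on some computed cases of the class; for further cases it may hold less often.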